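Take the drawing first, and read off what sits at the reacting atoms: `COc1ccc([C@H:8]2[CH2:7][CH:4]=[N:3]2)cc1>>COc1ccc(/[CH:8]=[N:3]/[CH:4]=[CH2:7])cc1`. What does C8 carry? One hydrogen and a phenyl ring, and that phenyl ring has a methoxy group in the para position to C8. C8 is also a stereocentre as drawn. What about its neighbours? C7 is a methylene group, with two hydrogens and no other substituent. C4 carries one hydrogen. N3 carries no hydrogen and no substituent: on the left it is bonded to C4 and C8 and to nothing else. So the left-hand molecule holds a ring of four atoms, N3, C4, C7 and C8, with a double bond between C4 and N3.

As drawn, from left to right, this step is a four-electron ring opening of a 1-azetine.

Now compare the two sides atom by atom. Which bond goes? On the right you find no ring of four atoms, but an open chain that runs from C8 through N3 and C4 to C7, which is now a methylene end. C7 and C8 share no bond there, so C7-C8 breaks. Does any new pair of atoms become bonded? No: the other three changes lie between atoms that are already bonded on the left. C7-C4 rises to a double bond. N3-C8 rises to a double bond. C4-N3 drops to a single bond. The one double bond of the ring has thus given way to two double bonds in the chain, joined through the single bond between N3 and C4. Count the hydrogens as well: C8 has one on both sides, C4 has one, C7 has two, so no hydrogen moves. The phenyl ring and its methoxy group stay on C8, which on the right is a carbon of a double bond and no stereocentre. How far along its path, then, does the saddle point of this step lie, and where does that put the step among its like?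

Energies are electronic, at B3LYP-D3(BJ)/def2-SVP in the gas phase, counted from the minimum at the reactant end of the path; how far a bond has come means the share made of its change in Wiberg bond order between the path's two ends. The barrier comes to 24.6 kcal/mol, the reaction energy to -14.9 kcal/mol. The saddle point has C7-C8 at 2.09 Å (bond order 0.57). 44%: so far the breaking bond has come at the saddle point; over 284 steps of the class, computed alike, the median is 46%, and the middle eight tenths run from 44% to 50%: this step lies at the lower edge of that span, within a point of its end. Cut in two at their median reaction energy, -6.2 kcal/mol, these steps part so: the more downhill half has its saddle points at a median of 45%, the other half at 47%: in this class the bonds have come less far at the saddle points of the more downhill steps; this step is of the more downhill half. Three classes computed alike, in the order of their median reaction energies, each with that median and with the median of how far the bonds have come at its saddle points: 205 steps of the kind a 1,3-dipolar cycloaddition of a nitrile sulfide to an alkyne: -75.4 kcal/mol, 18%; 209 steps of the kind a four-electron ring opening of a 2H-oxete: -27.6 kcal/mol, 48%; this step's own class, 284 steps: -6.2 kcal/mol, 46%. In this step's class the bonds have come within 4 points of the class's median in eight of ten or more of the steps: so much to allow for on a next step of the class; less far the more downhill that next step is.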